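How high is the barrier for this ring closure, and is it one number or several?

Look at what sits on the reacting atoms in `COC(=O)C[C:2]#[N+:8][S-:5].CS[C:6](C)=[CH2:4]>>COC(=O)C[C:2]1=[N:8][S:5][C@@:6](C)(SC)[CH2:4]1`. One partner is a chain of three atoms, C2, N8 and S5, with a triple bond between C2 and N8. N8 carries a formal plus charge and S5 a formal minus charge, so the chain has no net charge. S5 is a bare end atom with nothing else on it. On C2 stands a methylene group, and that methylene leads on to a methyl ester, so the ester carbon lies two bonds from C2.

The other partner is an alkene, with a double bond between C4 and C6. C4 is a methylene end, with two hydrogens and no other group. C6 carries a methyl group and a methylthio group, so all the substitution of this alkene stands on one carbon.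

Now bring the partners to each other. The chain has two ends, C2 and S5, and the alkene offers two carbons, C4 and C6, so each end of the chain takes one carbon and a ring closes. As drawn, C2 goes to the methylene end C4, and S5 goes to C6, the carbon with the methyl and methylthio groups. Two bonds form, C2-C4 and S5-C6, in the same step.

The product holds a five-membered ring with one nitrogen and one sulfur in it. Going round, the ring runs C2, N8, S5, C6, C4 and back to C2. The formal charges on N8 and S5 are gone. C6 now bears two sulfur atoms, S5 in the ring and the sulfur of the methylthio group, and it is a stereocentre, drawn as one configuration. C2 keeps its side chain, the methylene and the ester.

The structures give the bonds; the height of the barrier comes from the calculation.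

Energies are electronic, at B3LYP-D3(BJ)/def2-SVP; the barrier is counted from the complex of the two partners; each number in a solvent rests on single points at the gas-phase geometries and is set against the gas phase; 0.5 kcal/mol or less counts as about the same. The calculation gives this ring closure a barrier of 14.5 kcal/mol in the gas phase. In the conductor-like model acetonitrile lowers the barrier by 0.3 kcal/mol and toluene lowers it by 0.1 kcal/mol: both count as about the same as in the gas phase. In SMD acetonitrile raises the barrier by 0.2 kcal/mol and toluene raises it by 0.4 kcal/mol: both count as about the same as in the gas phase. The conductor-like model and SMD lie within 0.5 kcal/mol of each other in the barrier, for each solvent. Charges are IAO charges. The labelled atoms are C2, N8 and S5, the carbon, nitrogen and sulfur of the three-atom chain, and C4 and C6, the methylene end and the substituted carbon of the alkene; at them C2-C4 and S5-C6 form, C2-N8 drops to a double bond and C4-C6 drops to a single bond. Signs aside, the labelled atoms bear about as much charge at the transition state as at the reactant end of the path. Take 100 steps computed alike whose labelled atoms bear about as much charge, signs aside, at the transition state: acetonitrile in the conductor-like model lowers the barrier in 47 of them, leaves it about the same in 35 and raises it in 18; this step is among the 35 with about the same barrier; in SMD acetonitrile leaves this step's barrier about the same.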